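Look at the two molecules as they are drawn. The larger partner is `N/[N:1]=[NH+:7]\[C-:3](N)N`. Its carbon C3 carries a formal negative charge and two amino groups, and it is bonded to N7, a nitrogen with one hydrogen and a formal positive charge. N7 is drawn with a double bond to N1, and N1 holds a further amino group. The other partner is methane, `[CH4:4]`, where C4 is the carbon and H4 one of its four hydrogens.

What has to happen to reach `N[NH:1][NH:7][C:3](N)(N)[CH3:4]`? Read it off the product. C3-C4 forms, so the methyl group ends up on the carbon that bears the two amino groups. N1-H4 forms, and C4-H4 breaks. You see that methane is split across the two ends of the chain C3, N7, N1. Count the reacting atoms at the saddle point: C3, N7, N1, H4 and C4 make a ring of five atoms there.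

Now you can ask the questions of today. How high is the barrier of this step? And how much does that number move when the level is changed? Before any energy, note the convention: barriers are counted from the separated molecules; unless something else is named they are given in electronic energy, in the gas phase, at B3LYP-D3(BJ)/def2-SVP.

For the geometry's own level, the calculation gives a barrier in electronic energy above the separated molecules at B3LYP-D3(BJ)/def2-SVP in the gas phase that comes to 25.9 kcal/mol. Next comes the same name without its added term, where the calculation gives a barrier in electronic energy above the separated molecules at B3LYP/def2-SVP//B3LYP-D3(BJ)/def2-SVP in the gas phase that comes to 31.2 kcal/mol. The third level yields a barrier in electronic energy above the separated molecules at ωB97M-V/def2-TZVP//B3LYP-D3(BJ)/def2-SVP in the gas phase that comes to 26.8 kcal/mol.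

Which way does each change go? By the calculation, going from B3LYP-D3(BJ)/def2-SVP to B3LYP/def2-SVP//B3LYP-D3(BJ)/def2-SVP, in electronic energy in the gas phase, raises the barrier, counted from the separated molecules, by 5.3 kcal/mol. And for the third level, going from B3LYP-D3(BJ)/def2-SVP to ωB97M-V/def2-TZVP//B3LYP-D3(BJ)/def2-SVP, in electronic energy in the gas phase, moves the barrier, counted from the separated molecules, by 0.9 kcal/mol, which counts as about the same.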